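Two molecules, four ways to join them. I take the diene `CC(=O)O/[CH:2]=[CH:7]/[CH:9]=[CH2:1]` and the alkene `N#C[CH:3]=[CH2:5]`. All four paths start from this pair, and I read the labels before anything else. C1 is the methylene end of the diene. C2 is its other end and carries the oxygen of the ester group. C3 carries the cyano group. C5 is the methylene end of the alkene.

Two pairings exist. In the ortho paths, C1-C5 and C2-C3 form. That puts the two substituted carbons side by side in the new ring. In the meta paths, C1-C3 and C2-C5 form. There C5 stands between the two substituted carbons. In every path, C9-C7 rises to a double bond. C1-C9 and C7-C2 drop to a single bond, and so does C3-C5. The product is a six-membered ring each time.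

Each pairing then comes under two names, exo and endo. The bonds that form are the same under both names. I write down the four products. Exo ortho leads to `CC(=O)O[C@@H]1C=CCC[C@H]1C#N`, exo meta to `CC(=O)O[C@H]1C=CC[C@H](C#N)C1`, endo meta to `CC(=O)O[C@@H]1C=CC[C@H](C#N)C1` and endo ortho to `CC(=O)O[C@@H]1C=CCC[C@@H]1C#N`. At each transition state, the reacting atoms form a ring of six atoms.

So I have three open questions. How far have the two new bonds come at each transition state? How high is each barrier? Which of the four paths has the lowest one?

I go path by path, and I need a measure for the bonds. Bond orders are Wiberg bond orders in the IAO basis, at B3LYP-D3(BJ)/def2-SVP.

I begin with exo ortho, where C1-C5 and C2-C3 are the new bonds. C1-C5 stands at 43% of its change in bond order at the transition state of the exo ortho path, and C2-C3 stands at 25% of its change in bond order. The two forming bonds have made 34% of their change in bond order on average.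

Now exo meta, with C1-C3 and C2-C5 as the new bonds. C1-C3 stands at 31% of its change in bond order at the transition state of the exo meta path, and C2-C5 stands at 40% of its change in bond order. The two forming bonds have made 36% of their change in bond order on average.

Endo meta has the same pairing. C1-C3 stands at 32% of its change in bond order at the transition state of the endo meta path, and C2-C5 stands at 40% of its change in bond order. The two forming bonds have made 36% of their change in bond order on average.

Endo ortho remains, and I return to the ortho pairing. C1-C5 stands at 46% of its change in bond order at the transition state of the endo ortho path, and C2-C3 stands at 23% of its change in bond order. The two forming bonds have made 35% of their change in bond order on average.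

Now I turn to the heights. Unless something else is named, an energy here is an electronic energy at ωB97M-V/def2-TZVP on geometries from B3LYP-D3(BJ)/def2-SVP in the gas phase, and a barrier is counted from the separated molecules. How high is each barrier? In rising order of the barrier in electronic energy above the separated molecules at ωB97M-V/def2-TZVP//B3LYP-D3(BJ)/def2-SVP in the gas phase: the endo ortho path, 16.0 kcal/mol; the endo meta path, 17.9 kcal/mol, and the exo meta path, 18.5 kcal/mol, about the same; the exo ortho path, 19.6 kcal/mol.

I set the two endo paths side by side. In the calculation, the barrier in electronic energy above the separated molecules at ωB97M-V/def2-TZVP//B3LYP-D3(BJ)/def2-SVP in the gas phase of the endo ortho path lies 1.9 kcal/mol below that of the endo meta path. For that pair, the endo ortho path is favoured over the endo meta path, of the paths computed. I compare the exo paths with endo ortho as well. The barrier in electronic energy above the separated molecules at ωB97M-V/def2-TZVP//B3LYP-D3(BJ)/def2-SVP in the gas phase of the endo ortho path lies 2.5 kcal/mol below that of the exo meta path. The barrier in electronic energy above the separated molecules at ωB97M-V/def2-TZVP//B3LYP-D3(BJ)/def2-SVP in the gas phase of the exo ortho path lies 3.6 kcal/mol above that of the endo ortho path. The series spans a range of 3.6 kcal/mol between the lowest and the highest value of the barrier in electronic energy above the separated molecules at ωB97M-V/def2-TZVP//B3LYP-D3(BJ)/def2-SVP in the gas phase in the series.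

What about the two sides of each reaction? In rising order of the reaction energy in electronic energy between the separate, relaxed molecules of the two sides at ωB97M-V/def2-TZVP//B3LYP-D3(BJ)/def2-SVP in the gas phase: the exo meta path, -48.3 kcal/mol, and the endo ortho path, -48.0 kcal/mol, and the endo meta path, -47.6 kcal/mol, and the exo ortho path, -47.5 kcal/mol, about the same.

Back to the transition states. How evenly do the two new bonds form on each path? In rising order of the synchronicity at the transition state: the endo ortho path, 0.67; the exo ortho path, 0.73; the exo meta path, 0.88, and the endo meta path, 0.89, about the same. Which new bond has come further on endo ortho? C1-C5 is further along than C2-C3 at the transition state of the endo ortho path. Where do the four transition states stand along their paths? The transition state is early in all four paths.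

One check remains: the barriers on the method that made the geometries. Exo ortho comes to a 12.8 kcal/mol barrier in electronic energy above the separated molecules at B3LYP-D3(BJ)/def2-SVP in the gas phase on the exo ortho path. Exo meta has a 12.4 kcal/mol barrier in electronic energy above the separated molecules at B3LYP-D3(BJ)/def2-SVP in the gas phase on the exo meta path. Endo meta has a 12.0 kcal/mol barrier in electronic energy above the separated molecules at B3LYP-D3(BJ)/def2-SVP in the gas phase on the endo meta path. Endo ortho shows an 8.8 kcal/mol barrier in electronic energy above the separated molecules at B3LYP-D3(BJ)/def2-SVP in the gas phase on the endo ortho path.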